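Let us begin with what the forecaster could see: the structures, the bonds that change, the level and the medium. It could not see a single energy, length or bond order from the calculation. So we put on the board what it had in front of it: `COC(OC)[C:1]#[C:8][CH2:7][O:5][C:2](C)=[CH2:9]>>COC(OC)[C:1]([CH2:9][C:2](C)=[O:5])=[C:8]=[CH2:7]`.

The step drawn here, read from left to right, is a propargyl Claisen-type [3,3]-sigmatropic rearrangement to an allene.

We read the left side atom by atom. C1 carries the dimethoxymethyl group and is triple-bonded to C8. C8 is joined to the methylene carbon C7, C7 to the oxygen O5, and O5 to C2. C2 bears a methyl group and a double bond to the methylene carbon C9. On the right side, C9 is bonded to C1, C2 and O5 make a carbonyl, and C1, C8 and C7 make an allene. So C9-C1 forms and O5-C7 breaks. In the same step C2-O5 rises to a double bond, C9-C2 drops to a single bond, and C7-C8 rises to a double bond. The triple bond C8-C1 ends up as a double bond. The atoms C1, C8, C7, O5, C2 and C9 make up the six-membered ring of the transition state.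

What did the forecaster make of this? The forecaster reasoned that both bond events would share one cyclic transition state. It thought that the strong carbonyl bond taking shape should place the forming bond somewhat before its midpoint, and that the weak carbon-oxygen bond should be well stretched already. The forecaster concluded that the transition state would be central, with C9-C1 still long and O5-C7 clearly stretched. The forecaster argued that deforming a linear alkyne should cost extra, and that the methyl on C2 should repay part of that cost. It inferred its barrier from those two terms.

Now we uncover the calculation, and we fix our terms: unless the sentence names something else, read every energy as electronic energy at ωB97M-V/def2-TZVP on geometries from B3LYP-D3(BJ)/def2-SVP in the gas phase and every barrier as measured from the minimum at the reactant end of the path. The path has a single stage. For the step as a whole the calculation has a reaction energy of -23.6 kcal/mol in electronic energy between the minima at the two ends of the path at ωB97M-V/def2-TZVP//B3LYP-D3(BJ)/def2-SVP in the gas phase.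

How high is the climb? The calculation gives a 30.5 kcal/mol barrier in electronic energy above the minimum at the reactant end of the path at ωB97M-V/def2-TZVP//B3LYP-D3(BJ)/def2-SVP in the gas phase. The blind forecast of 30.0 kcal/mol for the barrier in electronic energy above the minimum at the reactant end of the path at ωB97M-V/def2-TZVP//B3LYP-D3(BJ)/def2-SVP in the gas phase turned out 0.5 kcal/mol too low, which counts as a hit.

We turn to the geometry, starting with the bond that must break. It sets out with O5-C7 measuring 1.42 Å at the reactant end of the path. Next comes O5-C7 measuring 1.55 Å at the transition state. The forecast of 1.92 Å for O5-C7 turned out 0.37 Å too long.

On the forming side, the optimised structure has C9-C1 measuring 1.99 Å. The forecast of 2.20 Å for C9-C1 turned out 0.21 Å too long. The path ends with C9-C1 measuring 1.52 Å at the product end of the path.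

Lengths alone leave us wanting a count of the bonding, so we fix those terms too: the bond orders are of Wiberg's kind, in the IAO basis and the charges are IAO charges, at B3LYP-D3(BJ)/def2-SVP. The two bonds we started from carry a C9-C1 bond order of 0.44 at the transition state and an O5-C7 bond order of 0.76. On the way to the carbonyl and the allene we read a C2-O5 bond order of 1.23 and a C7-C8 bond order of 1.18. The drawn double bond and the drawn triple bond stand at a C9-C2 bond order of 1.43 and a C8-C1 bond order of 2.29.

What about the charges? At the methylene end of the double bond we have -0.41 e on C9 at the reactant end of the path, then -0.33 e on C9 at the transition state. The ether oxygen has -0.33 e on O5 at the reactant end of the path, then -0.34 e on O5 at the transition state.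

How far has each bond come? C9-C1 has covered 45% of the way to its product bond order, and O5-C7 has covered 20% of the way to its product bond order. At the transition state, C9-C1 is further along than O5-C7. On average the two forming and breaking bonds stand at 32% of their change in bond order at the transition state, with a synchronicity of 0.60 at the transition state.

As to the look of the transition state, the blind forecast that the transition state would be central does not hold: this is an early transition state.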